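Which bonds have to be made and broken in `CC(=O)OC[Si:9](C)(C)[N:7](C)[C:6](C)=[O:5]>>CC(=O)OC[Si:9](C)(C)[O:5]/[C:6](C)=[N:7]/C`, and what molecule stands on each side? Si9-O5 has to be made and Si9-N7 has to be broken. The step drawn here, read from left to right, is a 1,3-shift of a silyl group from nitrogen to oxygen. The reactant is a silylated amide. Its nitrogen N7 has three partners: a methyl group, the carbonyl carbon C6 and Si9. C6 carries a methyl group and is double-bonded to O5, the carbonyl oxygen. Si9 carries two methyl groups and a methylene group, and that methylene group is bonded to the single-bonded oxygen of an acetate ester. The product is a silyl imidate. N7-C6 rises to a double bond and C6-O5 drops to a single bond. O5 has two partners in this molecule, C6 and Si9. N7 has two partners as well, C6 and its methyl group, and the drawing places that methyl group and O5 on opposite sides of the double bond N7-C6. The third partner of C6 is its methyl group. Each reaction energy is taken between the reactant and the product, each at its lowest located minimum; electronic energies in the gas phase are used throughout; the geometries come from B3LYP-D3(BJ)/def2-SVP and stay the same at both levels. This step's reaction energy reads 4.7 kcal/mol at B3LYP-D3(BJ)/def2-SVP and 3.2 kcal/mol at B3LYP-D3(BJ)/def2-TZVP; the shift is -1.5 kcal/mol. Over 198 counted steps of this class, the shift has its median at -1.7 kcal/mol; -2.3 kcal/mol to -1.5 kcal/mol holds eight of ten; this step, one of those counted, lies at the upper end of that span. For a further step in this class, the class's rule gives its reaction energy at B3LYP-D3(BJ)/def2-TZVP as the one at B3LYP-D3(BJ)/def2-SVP less 1.7 kcal/mol, with a margin of 0.6 kcal/mol (how far the span above reaches from its median); the margin is on the shift between the two levels alone, not on how accurate either level is. This step by the rule: 4.7 kcal/mol less 1.7 kcal/mol comes to 3.0 kcal/mol; the value computed at B3LYP-D3(BJ)/def2-TZVP is 3.2 kcal/mol, a gap of 0.2 kcal/mol, inside the margin.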